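`C=C/[CH:4]=[C:9](CC)\[CH:8]=[CH:1]/[CH3:5]>>C=C[CH2:4]/[C:9](CC)=[CH:8]\[CH:1]=[CH2:5]`

`C=C/[CH:4]=[C:9](c1ccc(C(F)(F)F)cc1)\[CH:8]=[CH:1]/[CH3:5]>>C=C[CH2:4]/[C:9](c1ccc(C(F)(F)F)cc1)=[CH:8]\[CH:1]=[CH2:5]`

The two reactions shown share their class: either one, taken from left to right as drawn, is a [1,5]-sigmatropic hydrogen shift.

The single change between the two structures is the group on C9: an ethyl group in the ethyl member, a 4-(trifluoromethyl)phenyl group in the 4-(trifluoromethyl)phenyl member. The left-hand side of each reaction is an open chain with three carbon-carbon double bonds, with a vinyl group on C4 at one end and the methyl carbon C5, which bears H5, at the other. The right-hand side is an isomer of it, again with three carbon-carbon double bonds: C4 has become a methylene carbon that bears the former H5 and stands between the vinyl group and C9, and C5 has become a methylene end. In both reactions the right-hand side has the new bond H5-C4, and H5-C5 is lost. C5-C1 and C8-C9 each rise to a double bond, and C1-C8 and C9-C4 each drop to a single bond. The changed group sits on C9 on both sides of each reaction. C9 is itself an end of C9-C4 and of C8-C9. It is bonded to C4, the carbon that bears H5 on the right-hand side, whereas C5, the carbon that bears H5 on the left-hand side, lies three bonds away from C9.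

What is compared throughout is the reaction energy at B3LYP-D3(BJ)/def2-SVP in the gas phase; the same structures, optimised at B3LYP-D3(BJ)/def2-SVP, are used for both kinds of energy, and the harmonic frequencies come from that level; for both members the reaction energy is taken between the reactant and the product, each at its lowest located minimum, right-hand side less left-hand side; lower means more negative or less positive, and a lower member is named only where the two differ by more than 1.0 kcal/mol; zero-point correction means adding, for each molecule, the energy that its harmonic vibrations keep at absolute zero.

In electronic energy, 4.3 kcal/mol is computed as the reaction energy of the ethyl member, 5.4 kcal/mol as that of the 4-(trifluoromethyl)phenyl member: a difference of 1.1 kcal/mol, and the ethyl member lies lower.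

Taken in the zero-point-corrected energy, the reaction energy is 4.4 kcal/mol in the ethyl member's case and 5.5 kcal/mol in the 4-(trifluoromethyl)phenyl member's; the two differ by 1.1 kcal/mol, with the ethyl member the lower.

The 4-(trifluoromethyl)phenyl member's reaction energy less the ethyl member's equals the energy of an exchange on paper, in which the 4-(trifluoromethyl)phenyl member's reaction runs forwards and the ethyl member's backwards.

The shifts from electronic energy to the zero-point-corrected energy are +0.1 kcal/mol (the ethyl member) and +0.1 kcal/mol (the 4-(trifluoromethyl)phenyl member); the difference is +1.1 kcal/mol both times: unchanged to the tenth.

For this class the count runs over 146 pairs, which draw on 105 reactions: the median sizes are 0.2 kcal/mol for the shift of a reaction energy and 0.1 kcal/mol for the change of a difference; in eight pairs out of ten the change stays at 0.2 kcal/mol or less; a lower member can be named in electronic energy in 81 pairs: in the zero-point-corrected energy the same member is lower in 74, the other in none, and the call is too close in 7; this pair was itself counted.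

In the case of one more pair from this class, the difference in the zero-point-corrected energy can be put equal to the one in electronic energy, a rule that is off by 0.2 kcal/mol or less eight times out of ten; in 74 of the 81 ranked pairs the lower member stays the same; the 0.1 kcal/mol of a difference compares with 0.2 kcal/mol for a reaction energy on its own: at least double; the accuracy of the harmonic treatment is not what these counts test.

In this pair the difference is the same to the tenth at both settings, within the rule's 0.2 kcal/mol; the ranking is the same both times: the ethyl member lies lower in electronic energy and in the zero-point-corrected energy.

How often such an estimate holds was counted on some computed cases of the class; for further cases it may hold less often.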